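How do I read two reactions like these side by side, starting from nothing but their drawings?

Take `C[OH:2].[H]/N=[C:6](/C)[CH2:11]ON>>NO[CH3:11].[H]/N=[C:6](/C)[O:2]C`, the first reaction, and go through its named atoms. O2 is the oxygen of methanol, bonded to a methyl group and to H2. H2 is the hydrogen of that hydroxyl group. The other molecule is an imine. C6 is the imine carbon: it is double-bonded to a nitrogen that carries one hydrogen, and it also bears a methyl group and C11. C11 is a methylene carbon, joined to C6 on one side and, on the other, to an oxygen that carries an amino group. So two of the named atoms, O2 and H2, belong to methanol, and the other two, C6 and C11, belong to the imine.

Next to it stands `C[NH:8][C:10](=O)[C:5](O)(O)O>>O[CH:5](O)O.C[N:8]=[C:10]=O`, the second reaction. N8 is an amide nitrogen: it bears a methyl group, H8 and C10. H8 is the hydrogen on that nitrogen. C10 is the carbonyl carbon of the amide, double-bonded to its oxygen and joined to N8 and C5. C5 is a carbon with three hydroxyl groups, and its fourth bond goes to C10. All four named atoms belong to one molecule.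

Now follow the bonds, beginning with methanol and the imine. O2-H2 breaks, and C11-H2 forms. C6-C11 breaks, and C6-O2 forms. That makes two bonds formed and two broken, all in the same step. The reacting atoms form a ring of four atoms at the transition state: C6, O2, H2, C11 and back to C6. At the end C11 has three hydrogens. It has become a methyl group on the oxygen that still bears the amino group, and this is a small molecule of its own. The methyl group of methanol stays on O2, and O2 now stands on C6. The imine carbon therefore carries that methoxy group, its original methyl group and its nitrogen with the hydrogen. Two molecules went in and two come out, with their atoms shared out anew.

Turn to the amide. N8-H8 breaks, and C5-H8 forms. C5-C10 also breaks. N8-C10 rises to a double bond. That makes one bond formed, two broken and one changed in order, again in the same step. The reacting atoms form a ring of four atoms at the transition state here too: C5, H8, N8, C10 and back to C5. At the end C5 holds its three hydroxyl groups and the former H8, in a molecule of its own. N8 keeps its methyl group, and C10 stands between N8 and the oxygen with a double bond to each, which is methyl isocyanate. One molecule went in and two come out.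

Lay the two drawings next to each other. In both reactions a hydrogen moves from a heteroatom to a carbon, a carbon-carbon bond breaks, and the ring at the transition state counts four atoms. The atom that gives up the hydrogen is an oxygen in the first reaction and a nitrogen in the second. The hydrogen lands on a methylene carbon in the first reaction and on a carbon with three hydroxyl groups in the second. The oxygen of the first reaction takes a new bond to carbon, while the nitrogen of the second keeps the carbon it had, and that bond becomes double.

Counting the molecules at the start and the atoms in play, the first reaction starts from two molecules, the second reaction from one; in both a hydrogen is among the atoms whose bonds form or break. They differ in much else too, from the groups on each carbon to the products at the end.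

All barriers here stand at ωB97M-V/def2-TZVP on geometries from B3LYP-D3(BJ)/def2-SVP in the gas phase; the first reaction's barriers are counted from the separated molecules, the second's from the minimum at the reactant end of the path. Zero-point and thermal terms come from a frequency calculation at B3LYP-D3(BJ)/def2-SVP, at 298.15 K.

What the calculation gives comes first for methanol and the imine, then for the amide alone.

The barrier of the first reaction, kind by kind, in kcal/mol: 80.5 (electronic energy), 76.0 (with zero-point energy), 76.0 (enthalpy), 86.7 (free energy, harmonic, 1 atm), 85.2 (free energy, low modes after Grimme, 1 M).

From electronic energy to free energy, the second reaction's barrier in kcal/mol reads 95.5 (electronic energy), 89.8 (zero-point energy added), 90.1 (enthalpy), 89.3 (free energy, harmonic, 1 atm), 89.4 (free energy, low modes after Grimme, 1 M).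

Now count the molecules at each start once again: two in the first reaction, one in the second.

From 1 atm to 1 M: the first reaction's free-energy barrier, in which two molecules become one saddle point, falls by 1.9 kcal/mol at 298.15 K (RT ln 24.46); the second reaction's, in which one species goes in, stays as it is. Apart from the standard state, the last step moves the first reaction's barrier by about +0.4 and the second's by about 0.0 kcal/mol: the low modes' treatment after Grimme.

Methanol meeting the imine stands on one side, the amide coming apart on the other, and in electronic energy the second reaction's barrier is the higher by 15.0 kcal/mol, in free energy (low modes after Grimme, 1 M) by 4.2 kcal/mol: the gap has shrunk by 10.8 kcal/mol.

Both reactions pass through a ring of four atoms at the transition state, one built from two molecules and one from a single molecule.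

Zero-point energy gives +1.2, the step to enthalpy -0.3, the step to free energy +11.5 and the last step -1.6 kcal/mol to the first reaction's barrier less the second's: in sum +10.8 kcal/mol, from -15.0 kcal/mol in electronic energy to -4.2 kcal/mol in free energy (low modes after Grimme, 1 M); a plus raises the first reaction's barrier against the second's. The largest of the four parts is that of the step to free energy; the step to free energy and the last step pull against each other.

Read the two molecules of the first reaction against the lone amide of the second: going from enthalpy to free energy (harmonic, 1 atm) moves the first reaction's barrier by +10.7 and the second reaction's by -0.8 kcal/mol: the first reaction's step is the higher by 11.5 kcal/mol.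

Methanol and the imine go in as two molecules, and with C6-O2 and C11-H2 forming they are one structure at the saddle point.

The first reaction's step from enthalpy to free energy (harmonic, 1 atm), +10.7 kcal/mol, by its parts: +10.6 from translation, +5.0 from rotation, -4.9 kcal/mol from vibrations.

The amide goes in as one structure, and with N8-H8 and C5-C10 breaking it is still one structure at its saddle point.

The second reaction's step from enthalpy to free energy (harmonic, 1 atm), -0.8 kcal/mol, by its parts: 0.0 from translation, -0.1 from rotation, -0.7 kcal/mol from vibrations.

Side by side, with two molecules going in on one hand and one on the other, of the two steps from enthalpy to free energy, the motion of whole molecules (translation and rotation) gives +15.6 in the first reaction and -0.1 kcal/mol in the second reaction: in the first reaction the vibrations give back a part of what the lost motion costs.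

For our pair, methanol and the imine against the amide, as in 100 of 100 pairs of this kind, the reaction from two molecules has the higher step from enthalpy to free energy.

At the saddle point the two partners are one structure: what were free motions of two whole molecules are vibrations of one; that costs entropy, and so free energy at 298.15 K.

Back to each drawing on its own, methanol and the imine and then the amide, the largest single step in size is the step from enthalpy to free energy (harmonic, 1 atm) in the first reaction, +10.7 kcal/mol, and the step from electronic energy to electronic energy with zero-point energy in the second, -5.7 kcal/mol.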